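Bonds to account for in `Fc1c(F)c(F)c([S@:3]([S:2][CH3:9])=[O:8])c(F)c1F>>[CH2:9]=[S:2].Fc1c(F)c(F)c([S:3][OH:8])c(F)c1F`: H9-O8 forms, H9-C9 breaks, S2-S3 breaks.

Reading the left side, `[CH3:9][S:2][S@:3](=[O:8])c1c(F)c(F)c(F)c(F)c1F`: S3 is the sulfur on the carbon ring with its five fluorine atoms, and it carries O8 through a double bond and S2 through a single bond. S2 in turn holds C9, a methyl carbon, and H9 is one of the three hydrogens on C9. The other two hydrogens on C9 stay there.

On the right there are two molecules. `[CH2:9]=[S:2]` is built from C9, S2 and those two hydrogens. C9-S2 rises to a double bond. `[OH:8][S:3]c1c(F)c(F)c(F)c(F)c1F` keeps the ring on S3, and O8 now carries the former H9. S3-O8 drops to a single bond. So H9 has to travel from C9 to O8, and the sulfur-sulfur link between the two halves has to go.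

The step drawn here, read from left to right, is a syn elimination of a thiosulfinate over five centres, giving a thiocarbonyl compound and a sulfenic acid.

Two things to pin down along the path: the position of the transition state, and the order of the bond changes. Conventions for these notes: by bond order is meant the Wiberg bond order in the IAO basis. Barriers are counted from the minimum at the reactant end of the path; unless something else is named they are given in electronic energy, in the gas phase, at B3LYP-D3(BJ)/def2-SVP.

The atoms to watch are H9, C9, O8, S2 and S3. 2% into the stretch of the path in which the bonds change, the electronic energy at B3LYP-D3(BJ)/def2-SVP in the gas phase stands at 2.0 kcal/mol above the minimum at the reactant end of the path; H9-O8 is 1.89 Å long (bond order 0.07), H9-C9 is 1.11 Å long (0.88), S2-S3 is 2.38 Å long (0.67).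

H9, C9, S2, S3 and O8 make up the ring of five atoms at the transition state. Where does the transition state lie? The transition state comes at 48% of the stretch of the path in which the bonds change. Judged by how far the bond changes have come at the transition state, 55% on average (under 40% early, over 60% late), the transition state is central; the per cent of the stretch says where it lies on the way, which is another measure.

How high does it stand? The climb comes out as a barrier of 16.0 kcal/mol in electronic energy above the minimum at the reactant end of the path at B3LYP-D3(BJ)/def2-SVP in the gas phase. Beside it stands a barrier of 26.4 kcal/mol in electronic energy above the minimum at the reactant end of the path at ωB97M-V/def2-TZVP//B3LYP-D3(BJ)/def2-SVP in the gas phase.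

The path has a single stage. Do H9-C9 and H9-O8 change together, or one after the other? Along the path H9-C9 and H9-O8 change together. And how does S2-S3 stand against H9-O8 at the transition state? H9-O8 and S2-S3 are about equally far along at the transition state.

The next thing to look at is H9 between C9 and O8. 77% into the stretch of the path in which the bonds change, the electronic energy at B3LYP-D3(BJ)/def2-SVP in the gas phase stands at 11.1 kcal/mol above the minimum at the reactant end of the path; H9-O8 is 1.01 Å long (bond order 0.75), H9-C9 is 1.83 Å long (0.11), S2-S3 is 2.74 Å long (0.19).

The point at 77% of that stretch is not the path's end: its energy stands 2.2 kcal/mol above the minimum at the product end of the path. The calculation gives a reaction energy in electronic energy between the minima at the two ends of the path at B3LYP-D3(BJ)/def2-SVP in the gas phase that comes to 8.9 kcal/mol. Oxidised sulfur needs a larger basis than def2-SVP. With the geometries unchanged, a better level, ωB97M-V/def2-TZVP, gives this step a reaction energy of +16.9 kcal/mol.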